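Student: How does the reaction `C[O:7][C:2][CH2:1]c1ncco1>>C[O:7]/[CH:2]=[CH:1]/c1ncco1` run, and how high is its barrier?

Tutor: Start with the bonds that have to be made and broken: H1-C2 forms and H1-C1 breaks. So one hydrogen, H1, leaves C1 and moves onto C2.

Now read the two sides atom by atom. On the left stands `C[O:7][C:2][CH2:1]c1ncco1`. There C2 is bonded to two atoms, the oxygen O7 and the carbon C1, and it carries no hydrogen. O7 holds a methyl group on its other side. C1 is bonded to C2, to a carbon of the ring and to two hydrogens, one of them H1.

On the right stands `C[O:7]/[CH:2]=[CH:1]/c1ncco1`. Here C2 carries the former H1, C1 keeps one hydrogen and the ring, and C1-C2 is drawn as a double bond. Counting neighbours helps: C2 goes from two to three, and C1 goes from four to three. The ring has five atoms, among them one nitrogen and one oxygen, and it is drawn alike on both sides.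

The step drawn here, read from left to right, is a 1,2-shift of hydrogen in a singlet carbene.

What we want to learn is where the transition state lies, how high it stands and how far the bond changes have come there. Two conventions come in for that. The level is B3LYP-D3(BJ)/def2-SVP in the gas phase and the energies are given in electronic energy, unless something else is named; a barrier is counted from the minimum at the reactant end of the path. Charges are IAO charges and bond orders are Wiberg bond orders in the IAO basis.

Look at H1 and its two carbons, C1 and C2: at 53% of the stretch of the path in which the bonds change the electronic energy at B3LYP-D3(BJ)/def2-SVP in the gas phase is 20.3 kcal/mol above the minimum at the reactant end of the path, with H1-C2 at 1.36 Å (bond order 0.39), H1-C1 at 1.30 Å (0.50).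

Where does the transition state lie? The transition state lies at 56% of the stretch of the path in which the bonds change.

How high is the barrier? The path has a barrier of 20.5 kcal/mol in electronic energy above the minimum at the reactant end of the path at B3LYP-D3(BJ)/def2-SVP in the gas phase, and beside it stands a barrier of 23.0 kcal/mol in electronic energy above the minimum at the reactant end of the path at ωB97M-V/def2-TZVP//B3LYP-D3(BJ)/def2-SVP in the gas phase.

How far have the bond changes come at the transition state? Judged by how far the bond changes have come at the transition state, 48% on average (under 40% early, over 60% late), the transition state is central; the per cent of the stretch says where it lies on the way, which is another measure. The path has a single stage.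

Then H1 is the atom to watch again: at 98% of the stretch of the path in which the bonds change the electronic energy at B3LYP-D3(BJ)/def2-SVP in the gas phase is 9.8 kcal/mol below the minimum at the reactant end of the path, with H1-C2 at 1.14 Å (bond order 0.88), H1-C1 at 1.75 Å (0.05).

Note that the point at 98% of that stretch is not the path's end: its energy stands 48.2 kcal/mol above the minimum at the product end of the path. The whole step comes with a -58.0 kcal/mol reaction energy in electronic energy between the minima at the two ends of the path at B3LYP-D3(BJ)/def2-SVP in the gas phase.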